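`O=[c:8]1[o:1][n:9][c:7](-[c:4]2ccc(-c3ccco3)cc2)[o:2]1`

The five-membered ring of the reactant bears an aryl group on C7 through C4 and an exocyclic carbonyl oxygen on C8, and O2 lies between these two ring carbons: `O=[c:8]1[o:1][n:9][c:7](-[c:4]2ccc(-c3ccco3)cc2)[o:2]1>>O=[C:8]=[O:1].c1coc(-c2cc[c:4]([N:9]=[C:7]=[O:2])cc2)c1`. The step drawn here, read from left to right, is a loss of carbon dioxide from a dioxazolone to an isocyanate (the Lossen type). The ring runs C8, O1, N9, C7, O2 and back to C8, so it holds two carbons, two oxygens and one nitrogen. N9 is singly bonded to O1, doubly bonded to C7, and carries no substituent. C7 has three neighbours: N9, O2 and the aryl carbon C4. C8 has three neighbours as well: O1, O2 and the exocyclic oxygen, which it bears by a double bond. The aryl group is a benzene ring with C4 as its point of attachment. The carbon opposite C4 carries a furan ring, joined through the furan carbon next to the furan oxygen. Neither the furan ring nor the other benzene carbons take part in any bond that changes. Three bonds break: N9-O1 and C8-O2 within the ring, and C4-C7, the link between the aryl group and the ring. One bond forms: C4-N9, which places the aryl carbon on nitrogen. Carbon dioxide is made up of C8, O1 and the exocyclic oxygen, and O1-C8 rises to a double bond. C7-O2 also rises to a double bond, so N9, C7 and O2 make up the isocyanate group on C4, opposite the furan ring. Both barriers count from the reactant at its lowest located minimum, at B3LYP-D3(BJ)/def2-SVP in the gas phase, with geometries and harmonic frequencies of that level; in this class one molecule passes through the saddle point. Zero-point energy is what a molecule's vibrations keep at absolute zero; a barrier takes in its change from starting point to saddle point. 41.8 kcal/mol in electronic energy, 38.6 kcal/mol with zero-point energy: a correction of -3.2 kcal/mol. Four in five of 233 counted reactions of the class show a correction from -3.3 kcal/mol to -3.0 kcal/mol, median -3.2 kcal/mol. For a further reaction of the class: its electronic barrier less 3.2 kcal/mol, margin 0.2 kcal/mol: enough in at least four of five counted reactions. 41.8 kcal/mol less 3.2 kcal/mol leaves 38.6 kcal/mol; computed: 38.6 kcal/mol; the gap, 0.0 kcal/mol, lies inside the margin.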